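The bonds to be made and broken are named by the atom labels of the reaction `C=[CH:4][C@@:7](C)(O)[C:1](N)=[O:5]>>C=[CH:4][O:5]/[C:1](N)=[C:7](\C)O`. The bonds that change in this step: a carbon-oxygen bond forms, a carbon-carbon bond breaks, a carbon-carbon single bond becomes a double bond and a carbon-oxygen double bond becomes a single bond; the members of its class, steps that start from one molecule, drawn from two public data sets and recomputed here, share this pattern. For the class it counts which bonds change and which of them share an atom, nothing else in the molecule; no member has more than 10 non-hydrogen atoms. The reactant is an open-chain primary amide. Its carbonyl carbon C1 bears the amino group and the double-bonded oxygen O5, and its third neighbour is C7. C7 is a stereocentre with four different substituents: C1, a methyl group, a hydroxyl group and C4, the inner carbon of a vinyl group. C4 carries one hydrogen and a double bond to a terminal methylene carbon. C7-C4 breaks and C4-O5 forms in the same step. C1-O5 drops to a single bond, and C7-C1 rises to a double bond. At the saddle point C4, O5, C1 and C7 form a ring of four atoms. In the product O5 links the vinyl group to C1, and the new double bond C7-C1 carries the amino group and O5 on C1 and the methyl and hydroxyl groups on C7. C7 is no longer a stereocentre, and the new double bond is drawn with O5 and the methyl group on the same side. In this class one molecule passes through the saddle point; level, geometries and harmonic frequencies: B3LYP-D3(BJ)/def2-SVP; an ideal gas, 298.15 K, 1 atm; barriers count from the minimum at the reactant end of the path. To the electronic barrier are added the changes in zero-point energy and thermal enthalpy and the entropy term, which is minus the temperature times the change in entropy. The electronic barrier of this step, 84.6 kcal/mol, becomes 82.6 kcal/mol in free energy: the correction amounts to -2.0 kcal/mol. 244 of this class's steps give a median correction of -1.8 kcal/mol; their middle four fifths span -3.2 kcal/mol to -0.4 kcal/mol; the step told here lies inside that range. On a further step of the class take 1.8 kcal/mol off the electronic barrier and keep a margin of 1.4 kcal/mol: that held in at least four of five counted steps. For this step the median correction gives 82.8 kcal/mol, the computed barrier 82.6 kcal/mol: a gap of 0.2 kcal/mol, inside the margin.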